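At the reactant end of the path stand two molecules: the sulfide `C[S:5]Cc1ccoc1` and the alkyl halide `[Br:6][CH:3]1CCC1`. The sulfide carries a methyl group and a methylene group on its sulfur, and the methylene group links that sulfur to a five-membered ring holding one oxygen atom. The alkyl halide is a four-membered carbon ring with a bromine atom on one ring carbon. Among the reacting atoms, the sulfur is S5, the ring carbon bearing the bromine is C3, and the bromine is Br6. The whole change is drawn as `C[S:5]Cc1ccoc1.C1C[CH:3]([Br:6])C1>>C[S@@+:5](Cc1ccoc1)[CH:3]1CCC1.[Br-:6]`.

The step drawn here, read from left to right, is a bimolecular alkylation of a sulfide by an alkyl halide to a sulfonium salt.

On the left, S5 has two carbon neighbours and no formal charge, and C3 is bonded to Br6. On the right, S5 has three carbon neighbours, C3 among them, and a formal positive charge, while Br6 stands alone as an anion. The right side therefore holds two ions. So two bonds change: S5-C3 forms and C3-Br6 breaks. The methyl group, the methylene group and both rings stand as drawn on both sides of the arrow.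

Following these two bonds along the path takes energies and bond orders. What follows is electronic energy at B3LYP-D3(BJ)/ma-def2-SVP (with p functions on hydrogen) in a conductor-like polarizable continuum model of acetonitrile wherever nothing else is named, with each barrier counted from the complex of the two partners; the geometries were optimised in that medium too. Bond orders are Wiberg bond orders in the IAO basis and charges are IAO charges. The path has a single stage.

C3 is the atom shared by both bonds: S5-C3 is the new bond on it, and C3-Br6 is lost from it in the same step. The atoms to watch are S5, C3 and Br6. 3% into the stretch of the path in which the bonds change, the electronic energy at B3LYP-D3(BJ)/ma-def2-SVP (with p functions on hydrogen) in a conductor-like polarizable continuum model of acetonitrile stands at 8.6 kcal/mol above the complex of the two partners; S5-C3 is 3.15 Å long (bond order 0.02), C3-Br6 is 2.20 Å long (0.83).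

Where does the transition state lie? The transition state comes at 48% of the stretch of the path in which the bonds change.

How high does it stand? The climb to it comes out as a barrier in electronic energy above the complex of the two partners at B3LYP-D3(BJ)/ma-def2-SVP (with p functions on hydrogen) in a conductor-like polarizable continuum model of acetonitrile that comes to 20.3 kcal/mol. Beside it stands a barrier in electronic energy above the complex of the two partners at ωB97M-V/def2-TZVP//B3LYP-D3(BJ)/ma-def2-SVP (with p functions on hydrogen) in a conductor-like polarizable continuum model of acetonitrile that comes to 26.2 kcal/mol.

How far have S5-C3 and C3-Br6 changed at that transition state? The two forming and breaking bonds have made 47% of their change in bond order at the transition state, on average: by that measure (under 40% early, over 60% late) it is central; where it lies on the way, in per cent of the stretch, is another measure.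

How do S5-C3 and C3-Br6 stand towards the close of the stretch? 98% into the stretch of the path in which the bonds change, the electronic energy at B3LYP-D3(BJ)/ma-def2-SVP (with p functions on hydrogen) in a conductor-like polarizable continuum model of acetonitrile stands at 1.5 kcal/mol above the complex of the two partners; S5-C3 is 2.01 Å long (bond order 0.86), C3-Br6 is 3.20 Å long (0.03). The point at 98% of that stretch is not the path's end: its energy stands 9.0 kcal/mol above the minimum at the product end of the path. The calculation gives a reaction energy of -7.5 kcal/mol in electronic energy between the minima at the two ends of the path at B3LYP-D3(BJ)/ma-def2-SVP (with p functions on hydrogen) in a conductor-like polarizable continuum model of acetonitrile.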